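The bonds to make and break come straight off the drawing: `C[C@:5]1(c2ccccc2F)[CH2:6][CH:2]=[N:9]1>>C/[C:5](c1ccccc1F)=[N:9]/[CH:2]=[CH2:6]`. C6-C5 breaks, and that single cut is what opens the ring; no new bond joins atoms that were apart. The rest is a shift of double bonds along the chain of atoms left behind: C6-C2 rises to a double bond, N9-C5 rises to a double bond, and C2-N9 drops to a single bond.

The starting material is a neutral ring of four atoms, three carbons and one nitrogen, with one carbon-nitrogen double bond in it. C5 is the quaternary carbon of that ring, a stereocentre as drawn, bonded to N9 and C6. It bears a methyl group and a phenyl ring, and that phenyl ring has a fluorine on the carbon next to the one attached to C5. C6 is a plain methylene with two hydrogens and no other group. C2 carries one hydrogen and stands between C6 and N9.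

The product is an open-chain imine with a vinyl group on its nitrogen, N9, and C5 is no longer a stereocentre.

We have computed 46 reactions of this reaction's class ourselves and counted them into a card (the numbers of one class's reactions, counted together); as drawn, each of them is a four-electron ring opening of a 1-azetine; without exception they start from a 1-azetine with a methoxy or phenyl group at position 2 and a group at position 4, or a 4-methyl-1-azetine with a second group at position 4; of each the card counts the path that forms the new carbon-nitrogen double bond in the (Z) form. Electronic energies throughout, at ωB97M-V/def2-TZVP//B3LYP-D3(BJ)/def2-SVP in the gas phase; barriers are measured from the minimum at the reactant end of the path. On the card the middle eight tenths of the barriers run from 35.7 kcal/mol to 41.6 kcal/mol, around a median of 37.6 kcal/mol. With each member left out in turn, the median of the others misses its barrier by 1.8 kcal/mol on the mean and comes within two kcal/mol for 65% of them. Left out in its turn, this reaction is given 37.6 kcal/mol. Computed for this reaction itself, the barrier is 37.9 kcal/mol. Of the card's barriers eight in ten fill a range, and this one lies inside it. The estimate missed by 0.3 kcal/mol, too low; that is smaller than the card's mean error of 1.8 kcal/mol. At the saddle point, C6-C5: between 2.15 Å and 2.19 Å in eight of ten of the card's reactions, 2.17 Å by the card's estimate, 2.17 Å in the calculation.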